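How high is the barrier when the aryl ring on this molecule turns about its bond to the fused core? We put the structure on the board: `[c:1]1([n:7](-[c:5]2[cH:8]ccc[c:2]2[CH3:9])[n:4]c2c(=O)n(nc(c21)C(OCC)=O)CC)[CH3:6]`. We read a six-membered ring with two adjacent nitrogens, an ethyl ester on one carbon, an ethyl group on one nitrogen and a carbonyl group in the ring, fused to a five-membered ring that holds C1, N7 and N4. The motion is a biaryl-type turn through the plane. N7 carries a six-membered aromatic ring through C5, and the bond N7-C5 is the axis we watch while no bond forms or breaks. The origin of both geometries and energies is OrbMol v2, which is a neural network potential. We begin with the atoms that flank the axis on both rings. Next to the axis, C2 bears a methyl group, C8 bears a hydrogen, C1 bears a methyl group and N4 is bare. Going through the plane brings C1 past C8 and N4 past C2. The drawing leaves several questions open. How far do the two rings come into line on the way through, does the axis stretch, and does the angle at N7 give way? Which contacts are the tightest on each edge? Does either end form lie below the other?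

We take the geometry first. At the saddle point the angle between the two ring planes comes to 2°; it is about 70° in the form it leaves and about 80° in the form it reaches. N7-C5 is 1.43 Å in the form it leaves, 1.45 Å in the transition state and 1.43 Å in the form it reaches. At the transition state the angle N4-N7-C5 comes to 117°; it is 119° in the form it leaves and 118° in the form it reaches. On the edge where C1 faces C8, the closest contact at the transition state is H6···H8 at 1.96 Å. Where N4 passes C2, the nearest approach is N4···H9 at 2.46 Å. The potential mimics ωB97M-V/def2-TZVPD. With the shape on the board, we turn to the energies. Energies are gas-phase electronic energy, measured from the starting form, unless said otherwise. The path runs through a saddle point 11.4 kcal/mol above the start in electronic energy. We also write down a barrier of 13.7 kcal/mol in free energy at 298 K, low modes treated after Grimme. The barrier is that of a single initial conformer. Now we compare the two ends of the path. End minus start is 0.2 kcal/mol in electronic energy, too little to call one the lower. In free energy at 298 K, end minus start is -0.3 kcal/mol. We finish by marking the limit of this path on the board. The passage with C1 facing C2 was not computed.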